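`C[N+:8]([B-:2](F)(F)[CH2:3][C:4](c1ccc(Cl)cc1)=[CH2:5])=[CH2:1]>>C[N:8]([B:2](F)F)[CH2:1][CH2:5][C:4](c1ccc(Cl)cc1)=[CH2:3]`

`C[N+:8]([B-:2](F)(F)[CH2:3][C:4](c1cccc(C#N)c1)=[CH2:5])=[CH2:1]>>C[N:8]([B:2](F)F)[CH2:1][CH2:5][C:4](c1cccc(C#N)c1)=[CH2:3]`

Taken from left to right as drawn, each of the two reactions is a transfer of the allyl group from boron to the imine carbon within the adduct of an allylborane with an imine, over a ring of six, giving an aminoborane.

Both reactions begin from one molecule and end in one molecule of the same atoms, and on each side of each reaction B2 bears two fluorine atoms and N8 a methyl group. On the left-hand side, in the 4-chlorophenyl member and the 3-cyanophenyl member alike, B2 is bonded to N8 and to the methylene carbon C3 and carries a formal negative charge. N8 carries a formal positive charge and is doubly bonded to the methylene end C1. C3 is joined to C4, and C4 is doubly bonded to the methylene end C5. On the right-hand side, both formal charges are gone and B2 has three bonds, two to fluorine and one to N8. A new bond C5-C1 forms and C3-B2 breaks. N8-C1 drops to a single bond, C5-C4 drops to a single bond, and C4-C3 rises to a double bond. The one group that differs between the two members stands on C4 on both sides of the reaction, and C4 is itself an atom whose bonds change. In the 4-chlorophenyl member, the chlorine on that group lies three ring bonds from the carbon attached to C4. In the 3-cyanophenyl member, the cyano group lies two ring bonds from that carbon.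

Which member has the lower, that is the more negative, reaction energy is said only for differences above 1.0 kcal/mol; the four reaction energies are electronic energies, computed for the gas phase; the four numbers rest on the structures optimised at B3LYP-D3(BJ)/def2-SVP; right-hand side less left-hand side, taken between the reactant and the product, each at its lowest located minimum: that is either member's reaction energy.

Taken at M06-2X/def2-TZVP, the reaction energy is -25.1 kcal/mol in the 4-chlorophenyl member's case and -24.0 kcal/mol in the 3-cyanophenyl member's, so that the 4-chlorophenyl member lies 1.1 kcal/mol lower.

At ωB97M-V/def2-TZVP the 4-chlorophenyl member shows a reaction energy of -25.2 kcal/mol, the 3-cyanophenyl member one of -23.8 kcal/mol: a difference of 1.4 kcal/mol, and the 4-chlorophenyl member lies lower.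

The 3-cyanophenyl member's reaction energy less the 4-chlorophenyl member's equals the energy of an exchange on paper, in which the 3-cyanophenyl member's reaction runs forwards and the 4-chlorophenyl member's backwards.

From M06-2X/def2-TZVP to ωB97M-V/def2-TZVP, -0.1 kcal/mol is the shift of the 4-chlorophenyl member's reaction energy and +0.2 kcal/mol that of the 3-cyanophenyl member's: the difference goes from +1.1 kcal/mol to +1.4 kcal/mol, a change of 0.3 kcal/mol.

From 134 reactions of this class 182 pairs were formed and counted: signs aside, the median is 0.3 kcal/mol for a reaction energy's shift and 0.2 kcal/mol for a difference's change, and 0.3 kcal/mol bounds the change in eight pairs out of ten; of 128 pairs with a lower member at M06-2X/def2-TZVP, that member is still the lower at ωB97M-V/def2-TZVP in 113, the other one in none, and the call is too close in 15; this pair was itself counted for the class.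

Looking ahead to the next pair of this class, take the difference at ωB97M-V/def2-TZVP to be its value at M06-2X/def2-TZVP: within 0.3 kcal/mol of that value eight times out of ten; in 113 of the 128 ranked pairs the lower member stays the same; for a single reaction energy the median shift is 0.3 kcal/mol: above a difference's 0.2 kcal/mol, yet under twice that; what is measured is the change of level, not the error of either level.

This pair: a change of 0.3 kcal/mol in the difference, within the 0.3 kcal/mol that covers eight pairs in ten; and the 4-chlorophenyl member keeps the lower reaction energy from M06-2X/def2-TZVP to ωB97M-V/def2-TZVP.

How often such an estimate holds was counted on some computed cases of the class; for further cases it may hold less often.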